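Question: how do two molecules of `O=C=CBr` join to give `O=[C:9]1[C@H:7](Br)[C:6](=O)[C@H:4]1Br`, in what order do the new bonds change, and how high is the barrier?

Each partner carries a bromine and a hydrogen on its terminal carbon, C7 in one molecule and C4 in the other. Next to that terminal carbon stands the central carbon of the ketene, C6 or C9, which holds a doubly bonded oxygen and no other substituent. The two partners are the same compound, and their atoms differ by label alone. In the product the bromines stay on C7 and C4, and the oxygens stay on C6 and C9. C7-C9 forms and C6-C4 forms, each joining a terminal carbon of one partner to the central carbon of the other. C7-C6 and C4-C9 drop to a single bond. The product is a four-membered ring bearing two ketone groups and two bromines.

From these structures the forecaster reasoned that C6 and C9 would be strongly electrophilic on account of their oxygen. It expected C7 and C4 to act as the nucleophilic ends. The forecaster pictured the terminal carbon of one partner attacking the central carbon of the other. One bond should then be nearly made while the other pair of carbons would still stand apart. The forecaster expected the second bond to snap shut only after the transition state. That would give a path with one transition state in two stages. The forecaster thought that C6-C4 would change before C7-C9. The forecaster judged that the transition state would be central since the leading bond should be developed while the second should not. The forecaster reasoned that the bromines would weaken the nucleophilic ends and sharpen the electrophilic carbons. The forecaster inferred a barrier from those effects.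

Now the path, from the reactant end to the product end. The two contacts C7-C9 and C6-C4 are what to watch along it. For its energies, barriers are counted from the complex of the two partners; unless something else is named they are given in electronic energy, in the gas phase, at B3LYP-D3(BJ)/def2-SVP. For its bonds, the bond orders are of Wiberg's kind, in the IAO basis.

The place to begin is the pair of carbon-carbon contacts near the reactant end of the stretch. At 2% of the stretch of the path in which the bonds change the electronic energy at B3LYP-D3(BJ)/def2-SVP in the gas phase is 8.3 kcal/mol above the complex of the two partners, with C7-C9 at 2.38 Å (bond order 0.11), C6-C4 at 2.95 Å (0.01).

Where does the transition state lie? The transition state comes at 23% of the stretch of the path in which the bonds change. The blind forecast that the transition state would be central does not hold: judged by how far the bond changes have come, the transition state is early.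

How high is it? The calculation finds a barrier in electronic energy above the complex of the two partners at B3LYP-D3(BJ)/def2-SVP in the gas phase that comes to 16.3 kcal/mol. Beside that value stands a barrier in electronic energy above the complex of the two partners at ωB97M-V/def2-TZVP//B3LYP-D3(BJ)/def2-SVP in the gas phase that comes to 19.9 kcal/mol. As for the height, the blind forecast of 23.0 kcal/mol for the barrier in electronic energy above the complex of the two partners at B3LYP-D3(BJ)/def2-SVP in the gas phase came out 6.7 kcal/mol too high.

Do the two new bonds change together or one after the other? C7-C9 is half changed at 20% of the stretch of the path in which the bonds change, and C6-C4 is half changed at 55% of that stretch. At the transition state, C6-C4 is less advanced than C7-C9. On the sequence, the blind forecast that C6-C4 would change before C7-C9 along the path does not hold: along the path C7-C9 changes before C6-C4. The forecast that the path would run in two stages does not hold: the path has a single stage.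

The same two contacts deserve a look once more toward the product end. At 74% of the stretch of the path in which the bonds change the electronic energy at B3LYP-D3(BJ)/def2-SVP in the gas phase is 0.4 kcal/mol below the complex of the two partners, with C7-C9 at 1.55 Å (bond order 0.90), C6-C4 at 1.93 Å (0.65).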